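`FC(F)(F)[C:3](=[O:7])[O:1][C@H:8]1CC[CH2:6]1`

Look at the drawing first. The ester carbon C3 carries a trifluoromethyl group and the carbonyl oxygen O7. Its other oxygen, O1, is joined to C8, a carbon of a four-membered ring. C6 is the ring neighbour of C8 and carries the hydrogen H6. The step as drawn: `FC(F)(F)[C:3](=[O:7])[O:1][C@H:8]1CC[CH2:6]1>>FC(F)(F)[C:3]([OH:7])=[O:1].C1C[CH:6]=[CH:8]1`. As drawn, from left to right, this step is an ester pyrolysis (syn elimination of an acid from a carboxylic or carbonic ester).

Reading across the two sides, H6-O7 forms, H6-C6 breaks and C8-O1 breaks. C6-C8 rises to a double bond, O1-C3 rises to a double bond and C3-O7 drops to a single bond. At the transition state the reacting atoms form a ring of six atoms. The acid `O=C(O)C(F)(F)F` comes off and the ring stays behind as the alkene `C1=CCC1`.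

The forecaster reasoned that the trifluoromethyl group would make O7 a weaker base and raise the barrier. It reasoned that the same group would stabilize negative charge on the departing fragment and lower the barrier. The forecaster judged that these two effects would partly cancel. It argued that putting a double bond into the four-membered ring would push up both the barrier and the reaction energy. The forecaster thought that the bond changes alone would be roughly thermoneutral or mildly uphill. It concluded that the ring would make the electronic reaction energy clearly uphill.

Now for the height of the climb. The level is ωB97M-V/def2-TZVP//B3LYP-D3(BJ)/def2-SVP in the gas phase and the energies are given in electronic energy, unless something else is named; a barrier is counted from the reactant at its lowest located minimum. The calculation gives a barrier of 51.3 kcal/mol in electronic energy above the reactant at its lowest located minimum at ωB97M-V/def2-TZVP//B3LYP-D3(BJ)/def2-SVP in the gas phase. The blind forecast of 45.0 kcal/mol for the barrier in electronic energy above the reactant at its lowest located minimum at ωB97M-V/def2-TZVP//B3LYP-D3(BJ)/def2-SVP in the gas phase came out 6.3 kcal/mol too low.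

The same saddle point can be quoted in other kinds of energy. Zero-point energy is the vibrational energy that a molecule keeps even in its lowest state. With that term included, the step has a barrier of 46.4 kcal/mol in electronic energy with zero-point energy above the reactant at its lowest located minimum at ωB97M-V/def2-TZVP//B3LYP-D3(BJ)/def2-SVP in the gas phase. Enthalpy comes next, with a barrier of 46.4 kcal/mol in enthalpy above the reactant at its lowest located minimum at ωB97M-V/def2-TZVP//B3LYP-D3(BJ)/def2-SVP in the gas phase. Moving on to free energy, there is a barrier of 46.6 kcal/mol in free energy (harmonic, 1 atm) above the reactant at its lowest located minimum at ωB97M-V/def2-TZVP//B3LYP-D3(BJ)/def2-SVP in the gas phase. Treating the low modes differently gives a barrier of 46.5 kcal/mol in free energy (low modes after Grimme, 1 atm) above the reactant at its lowest located minimum at ωB97M-V/def2-TZVP//B3LYP-D3(BJ)/def2-SVP in the gas phase. Changing the standard state leaves a barrier of 46.6 kcal/mol in free energy (harmonic, 1 M) above the reactant at its lowest located minimum at ωB97M-V/def2-TZVP//B3LYP-D3(BJ)/def2-SVP in the gas phase and a barrier of 46.5 kcal/mol in free energy (low modes after Grimme, 1 M) above the reactant at its lowest located minimum at ωB97M-V/def2-TZVP//B3LYP-D3(BJ)/def2-SVP in the gas phase.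

Now where the step leads. The path ends with a reaction energy of 16.8 kcal/mol in electronic energy between the minima at the two ends of the path at ωB97M-V/def2-TZVP//B3LYP-D3(BJ)/def2-SVP in the gas phase. It also carries a reaction energy of 16.8 kcal/mol in electronic energy between the minima at the two ends of the path at B3LYP-D3(BJ)/def2-SVP in the gas phase. The step has a reaction energy of 26.1 kcal/mol in electronic energy between the separate, relaxed molecules of the two sides at ωB97M-V/def2-TZVP//B3LYP-D3(BJ)/def2-SVP in the gas phase. The blind forecast of 15.0 kcal/mol for the reaction energy in electronic energy between the separate, relaxed molecules of the two sides at ωB97M-V/def2-TZVP//B3LYP-D3(BJ)/def2-SVP in the gas phase came out 11.1 kcal/mol too low.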